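Student: In the rearrangement of `C[Si](C)(C)[C:1]([S:6][CH2:3][CH:9]=[CH2:8])=[CH2:4]` to `C[Si](C)(C)[C:1](=[S:6])[CH2:4][CH2:8][CH:9]=[CH2:3]`, how does the path run, and how high is the climb?

Tutor: Start with what the drawing shows. C1 carries three things: the trimethylsilyl group, the sulfur S6, and a double bond to the methylene end C4. S6 is also joined to the methylene carbon C3, and C3 continues to C9, which is doubly bonded to the terminal carbon C8. Counted round, C1, S6, C3, C9, C8 and C4 are the six reacting atoms. In the product C4-C8 is a new bond, and S6-C3 breaks. C1-S6 rises to a double bond, and C4-C1 drops to a single bond. C3-C9 rises to a double bond, and C9-C8 drops to a single bond. At the transition state the reacting atoms form a ring of six atoms in the boat shape.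

What would one expect from the structures alone? The forecaster reasoned that a shift of this kind through a cyclic arrangement should run in a single stage, with no intermediate expected. The forecaster judged the gain on making the thiocarbonyl group to be limited, so it expected a central transition state. The forecaster thought that the bond from sulfur to the allyl carbon is weak and should stretch before the new carbon-carbon bond closes. For the height, the forecaster assumed a typical value for the chair form of such a shift and expected the boat to cost something on top.

Now the conventions. For the energies, barriers are counted from the minimum at the reactant end of the path; unless something else is named they are given in electronic energy, in the gas phase, at B3LYP-D3(BJ)/def2-SVP. For the bonds, by bond order is meant the Wiberg bond order in the IAO basis, by charge the IAO charge.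

Follow the path from the reactant end and keep an eye on the two ends of the chain, C4 and C8, and on the link between sulfur and C3. The place to stop is the top of the profile: at 52% of the stretch of the path in which the bonds change the electronic energy at B3LYP-D3(BJ)/def2-SVP in the gas phase is 24.4 kcal/mol above the minimum at the reactant end of the path, with C4-C8 at 2.18 Å (bond order 0.41), S6-C3 at 2.46 Å (0.38). Both contacts can be read there side by side.

How high is that top as a barrier? The path's own level yields a 24.4 kcal/mol barrier in electronic energy above the minimum at the reactant end of the path at B3LYP-D3(BJ)/def2-SVP in the gas phase. A single-point energy on the same geometries gives a 33.0 kcal/mol barrier in electronic energy above the minimum at the reactant end of the path at ωB97M-V/def2-TZVP//B3LYP-D3(BJ)/def2-SVP in the gas phase. On the height, the blind forecast of 29.0 kcal/mol for the barrier in electronic energy above the minimum at the reactant end of the path at B3LYP-D3(BJ)/def2-SVP in the gas phase came out 4.6 kcal/mol too high.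

Where on the path does the top stand? The blind forecast that the transition state would be central holds: judged by how far the bond changes have come, the transition state is central.

Next look at the product end, where the sulfur and C3 have parted and the chain is joined through C4 and C8: at 99% of the stretch of the path in which the bonds change the electronic energy at B3LYP-D3(BJ)/def2-SVP in the gas phase is 7.3 kcal/mol above the minimum at the reactant end of the path, with C4-C8 at 1.60 Å (bond order 0.92), S6-C3 at 2.90 Å (0.04).

Is there any pause between these points? As to the shape of the path, the blind forecast that the path would run in one stage holds: along the path the bonds change in one stage.

That leaves the sequence of the two main bond changes. The forecast that S6-C3 would change before C4-C8 along the path has the numbers leaning its way: the bond orders at the top put the breaking of S6-C3 ahead of the forming of C4-C8, though the lead is not wide enough on every measure for a firm call.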